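A: The structure: `c1nc2c(nc1)ccc(-c1c(-c3ccc(F)c(n3)C)[n:7][c:6]([nH:8]1)[NH:1][C:5]([CH2:4][CH3:9])=[O:2])c2`.

B: Begin at the pyridine ring, which carries a methyl and a fluorine on neighbouring carbons. The carbon on the far side of its ring nitrogen joins an imidazole ring.

A: The next imidazole carbon bears a quinoxaline, and the imidazole nitrogen after that holds H8.

B: Then comes C6, between that nitrogen and N7. C6 bears N1, N1 bears H1, and C5 completes the amide with O2 and the ethyl group of C4 and C9.

A: The moving part is C5-N1. No bond forms or breaks: this is a turn about the carbon-nitrogen bond in an N-aryl amide.

B: Around that bond sit C6 with its ring and H1 on the nitrogen, with O2 and C4 on the carbon.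

A: What does the drawing leave open? Does the bond stretch at the top? Does N1 stay flat? How far does H8 travel from O2? Do the neighbouring bonds join in?

B: The source of energies and structures is OrbMol v2 (a neural network potential). Which group trades places with which? Before the turn C6 stands on the side of O2, and after the turn H1 does.

A: And the path across the top?

B: At the transition state the torsion angle O2-C5-N1-H1 comes to 76°; it is about 180° before the turn and about -10° after the turn. Before the turn the torsion angle O2-C5-N1-C6 is about 0°, at the transition state -55°, after the turn about -170°. At the transition state both groups on N1 lean toward O2, one on each face of the carbonyl plane.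

A: Now the bond itself and its surroundings.

B: C5-N1 reads 1.46 Å at the saddle point, against 1.37 Å before the turn and 1.39 Å after the turn. C5-O2 reads 1.19 Å at the transition state, against 1.22 Å before the turn and 1.21 Å after the turn. The total of the bond angles around N1 moves from 360° through about 340° at the saddle point to 357°.

A: What about H8?

B: Before the turn the contact H8···O2 is 2.1 Å, at the saddle point 4.5 Å, after the turn 4.7 Å.

A: And the neighbouring bonds?

B: C4-C5 turns as well on the way. Before the turn the dihedral angle C9-C4-C5-O2 is about 60°, at the transition state -3°, after the turn about -5°. N1-C6 turns as well on the way. At the transition state the tilt about N1-C6, counted from flat, comes to about 35°; it is about 0° before the turn and about 60° after the turn.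

A: What does the climb cost? Barriers count from the starting minimum, in gas-phase electronic energy, except where stated.

B: The walk requires a barrier of 20.9 kcal/mol in electronic energy. One starting conformer lies behind the barrier.

A: And the far side?

B: Counted from the start, the final form is 6.7 kcal/mol higher in electronic energy. The final form then faces a return barrier of 14.2 kcal/mol in electronic energy.

A: With thermal terms added, we take 19.8 kcal/mol as the free energy of activation at 298 K and one atmosphere (Grimme's treatment of low modes). In free energy at 298 K the end lies at 5.9 kcal/mol against the start.

B: OrbMol v2 imitates ωB97M-V in def2-TZVPD.

A: Did the walk cover both routes?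

B: Only one of the two ways over the top was followed.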